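`CC[C:5]#[N+:3][CH2-:2].CN(C)C(=O)[C:8]#[CH:6]`

Two bonds have to be made, C5-C6 and C2-C8, and none is drawn as breaking: `CC[C:5]#[N+:3][CH2-:2].CN(C)C(=O)[C:8]#[CH:6]>>CC[C:5]1=[N:3][CH2:2][C:8](C(=O)N(C)C)=[CH:6]1`. The step drawn here, read from left to right, is a 1,3-dipolar cycloaddition of a nitrile ylide to an alkyne.

A sceptic reads the labels before anything else. In `CC[C:5]#[N+:3][CH2-:2]` the atoms to watch stand in a row: C5 bears the ethyl group, N3 in the middle carries the formal positive charge, and C2 is a methylene end with the formal negative charge. In `CN(C)C(=O)[C:8]#[CH:6]` C8 bears the dimethylamide group and C6 is the alkyne carbon with the hydrogen. The labels pair C5 with C6 and C2 with C8, so the dimethylamide group ends up on the ring carbon bonded to C2. The drawn product `CC[C:5]1=[N:3][CH2:2][C:8](C(=O)N(C)C)=[CH:6]1` holds a five-membered ring with one nitrogen in it. C6-C8 and N3-C5, triple bonds on the left, are drawn as double bonds on the right. C2 keeps N3 as a neighbour on both sides of the arrow, and C6 keeps its hydrogen.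

The drawing gives atoms and bonds and leaves open the height of the barrier and the place of the transition state. Both need a calculation, and its terms come first: what follows is electronic energy at B3LYP-D3(BJ)/def2-SVP in the gas phase, with each barrier counted from the complex of the two partners, wherever nothing else is named. Bond orders are Wiberg bond orders in the IAO basis. Trust nothing that has gone uncounted, then: C5, C6, C2 and C8 are the atoms to check at each point on the path.

How long are C5-C6 and C2-C8 at the opening of the stretch in which they change? 1% into the stretch of the path in which the bonds change, the electronic energy at B3LYP-D3(BJ)/def2-SVP in the gas phase stands at 4.2 kcal/mol above the complex of the two partners; C5-C6 is 2.68 Å long (bond order 0.08), C2-C8 is 3.00 Å long (0.04).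

Where, then, does the transition state lie? The transition state comes at 29% of the stretch of the path in which the bonds change. How far have the two forming bonds come in bond order at that point? At the transition state the two forming bonds stand, on average, at 17% of their change in bond order; under 40% counts as early and over 60% as late, so it is early; the per cent of the stretch measures something else, the place on the way. The path runs in one stage.

How high is the barrier that has to be passed? The calculation finds a barrier of 6.3 kcal/mol above the complex of the two partners, in electronic energy at B3LYP-D3(BJ)/def2-SVP in the gas phase. Beside it stands a barrier of 7.8 kcal/mol above the complex of the two partners, in electronic energy at ωB97M-V/def2-TZVP//B3LYP-D3(BJ)/def2-SVP in the gas phase.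

And what do C5-C6 and C2-C8 measure at the transition state itself? 29% into the stretch of the path in which the bonds change, the electronic energy at B3LYP-D3(BJ)/def2-SVP in the gas phase stands at 6.3 kcal/mol above the complex of the two partners; C5-C6 is 2.35 Å long (bond order 0.23), C2-C8 is 2.69 Å long (0.13).

At 29% of that stretch the path is not yet at its end: the energy there lies 92.6 kcal/mol above the minimum at the product end of the path. The calculation gives a reaction energy of -86.3 kcal/mol between the minima at the two ends of the path, in electronic energy at B3LYP-D3(BJ)/def2-SVP in the gas phase.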